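`CCC(=O)C[C@@:4]1([Cl:5])[N:2]=[N:3]1`

A chlorine atom, Cl5, sits on C4, and a methylene group on the same carbon leads to the carbonyl carbon of a ketone; C4 is also the carbon of a three-membered ring completed by N2 and N3, as drawn in `CCC(=O)C[C@@:4]1([Cl:5])[N:2]=[N:3]1>>CCC(=O)C[C:4][Cl:5].[N:2]#[N:3]`. As drawn, from left to right, this step is a loss of dinitrogen from a diazirine to a carbene. The left side holds one molecule, `CCC(=O)C[C:4]1([Cl:5])[N:2]=[N:3]1`, a ketone with an ethyl group on the other side of the carbonyl and a double bond between N2 and N3. The right side holds two molecules: `CCC(=O)C[C:4][Cl:5]`, the carbene, whose carbene carbon C4 has two bonds, and `[N:2]#[N:3]`, dinitrogen, made up of N2 and N3. The bonds C4-N2 and C4-N3 break, and with them the three-membered ring is gone. No bond forms between atoms that are unbonded on the left side, and no atom on either side bears a formal charge. The nitrogen pair separates from C4 as a molecule of its own. N2-N3 rises to a triple bond. In this class one molecule becomes two; both reaction energies are taken between the separate, relaxed molecules of the two sides, the reactant side's energy being taken off the product side's; the level is B3LYP-D3(BJ)/def2-SVP in the gas phase, for geometries and harmonic frequencies too. In electronic energy the reaction energy is 13.9 kcal/mol, with zero-point energy 9.7 kcal/mol: this step's correction comes to -4.2 kcal/mol. The correction is a change in zero-point energy, the energy that every vibration keeps even at absolute zero: two molecules made from one have fewer vibrations together than the one had. Whatever the class, over 8,144 computed steps in which one molecule becomes two, the largest with 24 non-hydrogen atoms, around a median of -3.8 kcal/mol, four in five of the corrections lie from -5.0 kcal/mol to -2.4 kcal/mol; for any such step of a class not counted here: take 3.8 kcal/mol off its electronic reaction energy; margin 1.4 kcal/mol. Counting this class alone, 107 steps give a median correction of -4.1 kcal/mol, four in five between -4.4 kcal/mol and -3.2 kcal/mol; this step's own correction lies inside that range. The class's rule gives a further step's reaction energy with zero-point energy as its electronic reaction energy less 4.1 kcal/mol, give or take 0.9 kcal/mol, as far as that range reaches from the median; what the margin covers is the correction's spread, not the error of a reaction energy. On this step, by the count of molecules alone, 13.9 kcal/mol less 3.8 kcal/mol gives 10.1 kcal/mol, 0.4 kcal/mol from the computed 9.7 kcal/mol: inside the count's margin of 1.4 kcal/mol. By the class's median, 13.9 kcal/mol less 4.1 kcal/mol, the estimate for this step is 9.8 kcal/mol: a gap of 0.1 kcal/mol to the computed 9.7 kcal/mol, inside the class's margin of 0.9 kcal/mol; the nearer estimate is the class's. With the geometries unchanged, a better level, ωB97M-V/def2-TZVP, gives this step an electronic reaction energy of +7.6 kcal/mol.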